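`CN1[C:2](=[O:5])N[C:4](O)([OH:6])[CH2:7]1`

Two hydroxyl groups sit on C4, a carbonyl oxygen, O5, sits on C2, and the methylene carbon C7 stands next to C4: `CN1[C:2](=[O:5])N[C:4](O)([OH:6])[CH2:7]1>>CN1[C:2](N[C:4](O)=[O:6])([OH:5])[CH2:7]1`. A carbon-carbon bond forms, a hydrogen-oxygen bond forms, a carbon-carbon bond breaks, a hydrogen-oxygen bond breaks, a carbon-oxygen single bond becomes a double bond and a carbon-oxygen double bond becomes a single bond: this step and the other members of its class, steps that start from one molecule, taken from two public data sets and computed anew, share this pattern of bonds. The class takes in which changing bonds share an atom and leaves out all else in a structure; in size the members go up to 10 non-hydrogen atoms.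

The reactant is a five-membered ring of two nitrogens and three carbons. C2 lies between the two nitrogens. One nitrogen carries a methyl group and is bonded to C7; the other carries a hydrogen and is bonded to C4. H6 belongs to the hydroxyl group of O6 on C4. Reactant and product are isomers, with one molecule on each side of the arrow.

C4-C7 breaks and C7-C2 forms, so the methylene carbon changes partner from C4 to C2. O6-H6 breaks and O5-H6 forms, and H6 passes from O6 to O5. C4-O6 rises to a double bond and C2-O5 drops to a single bond. At the saddle point the reacting atoms C2, O5, H6, O6, C4 and C7 form a ring of six atoms.

The product has a new three-membered ring made of C2, C7 and the methylated nitrogen. C2 now has four neighbours: those two ring atoms, the hydroxyl oxygen O5, and the nitrogen with the hydrogen, which stands outside the ring. That nitrogen holds C4, which now bears the carbonyl oxygen O6 and one hydroxyl group.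

In this class one molecule passes through the saddle point; its barriers here are measured from the minimum at the reactant end of the path, at B3LYP-D3(BJ)/def2-SVP, on that level's own geometries and harmonic frequencies, the gas ideal at 1 atm, 298.15 K. A Gibbs free energy of activation adds to the electronic barrier the changes in zero-point energy, thermal enthalpy and, times minus the temperature, entropy. In free energy the barrier of this step reads 86.7 kcal/mol, in electronic energy 89.1 kcal/mol: they differ by the correction, -2.4 kcal/mol. Among 162 steps of this class the correction runs from -4.0 kcal/mol to -1.5 kcal/mol in four cases of five, with -2.6 kcal/mol as its median; the step told here lies inside that range. A margin of 1.4 kcal/mol around the electronic barrier less 2.6 kcal/mol took in at least four in five of these steps: keep it for a further step. Here: 86.5 kcal/mol with the median correction, 86.7 kcal/mol by the calculation: 0.2 kcal/mol apart, inside the margin.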